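The benzyl member: `O=[S@:5]1[O:6][CH2:3][CH:7]=[CH:8][C@@H:9]1Cc1ccccc1>>O=[S:5]=[O:6].c1ccc(C/[CH:9]=[CH:8]/[CH:7]=[CH2:3])cc1`. The 4-acetylphenyl member: `CC(=O)c1ccc([C@H:9]2[CH:8]=[CH:7][CH2:3][O:6][S@@:5]2=O)cc1>>CC(=O)c1ccc(/[CH:9]=[CH:8]/[CH:7]=[CH2:3])cc1.O=[S:5]=[O:6]`. As drawn, from left to right, either reaction is a retro-hetero-Diels-Alder loss of sulfur dioxide from a sultine to a diene.

Both reactants share one six-membered ring, made of S5, O6, C3, C7, C8 and C9 in that order and closed by the bond from C9 back to S5. S5 is a sulfur atom that carries an oxygen outside the ring and is bonded to the ring oxygen O6 and to the carbon C9. C3 is a methylene carbon joined to O6, and C7 and C8 are the two carbons of the ring double bond. C9 bears one hydrogen and the group that differs. In both members two bonds break in the same step: C9-S5 and C3-O6. C9-C8 rises to a double bond, C7-C3 rises to a double bond, and C8-C7 drops to a single bond. O6-S5 rises to a double bond. The changed group sits on C9, an atom that loses a bond. In the benzyl member it is a methylene linked to a phenyl ring, so one carbon stands between C9 and the ring. In the 4-acetylphenyl member a benzene ring is bonded directly to C9 and carries an acetyl group at the para position. Each reaction gives two molecules. One is sulfur dioxide, which holds S5, O6 and the oxygen from outside the ring. The other is an open-chain diene running through C3, C7, C8 and C9, with a methylene end at C3, the double bond to C9 drawn trans, and the changed group on C9.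

Either member's barrier starts from the reactant at its lowest located minimum; the geometries come from B3LYP-D3(BJ)/def2-SVP for both kinds of energy, the harmonic frequencies from the same level; the numbers compared are barriers at B3LYP-D3(BJ)/def2-SVP in the gas phase; two barriers that lie 1.0 kcal/mol or less apart count as too close to call; for the free energies every molecule counts as an ideal gas at 1 atm and 298.15 K.

In electronic energy the calculation gives 21.3 kcal/mol for the benzyl member and 17.3 kcal/mol for the 4-acetylphenyl member: the two lie 4.0 kcal/mol apart, and the 4-acetylphenyl member has the lower barrier.

The benzyl member comes to a barrier of 18.6 kcal/mol in free energy, the 4-acetylphenyl member to one of 15.3 kcal/mol: the 4-acetylphenyl member has the lower one, by 3.3 kcal/mol.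

Going from electronic energy to free energy, the barrier of the benzyl member moves by -2.7 kcal/mol, that of the 4-acetylphenyl member by -2.0 kcal/mol: the gap (the 4-acetylphenyl member's barrier less the benzyl member's) goes from -4.0 kcal/mol to -3.3 kcal/mol and so moves by 0.7 kcal/mol.

Taking the counted pairs of the class together, 240 pairs of 221 reactions, 2.0 kcal/mol is the median size of a barrier's move and 0.3 kcal/mol that of a gap's; eight of ten gaps move by 0.6 kcal/mol or less; counted over the 117 pairs whose gap is called in electronic energy: the same order in free energy in 109, the other order in none, too close to call in 8; this pair is among those counted.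

Where a further pair of the class comes in, the gap in free energy is estimated as the gap in electronic energy, plus or minus 0.6 kcal/mol in eight cases of ten; a single barrier is another matter: its median move, 2.0 kcal/mol, is at least twice the gap's, 0.3 kcal/mol; these numbers leave aside how near the harmonic treatment comes to the truth.

For this pair the gap's move is 0.7 kcal/mol: beyond the 0.6 kcal/mol of eight in ten; the order of the two holds, with the 4-acetylphenyl member the lower in electronic energy as in free energy.

How often such an estimate holds was counted on some computed cases of the class; for further cases it may hold less often.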